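`CC[N+:2](=[CH2:5])[O-:4].FC[C:8]#[CH:7]>>CC[N:2]1[CH2:5][CH:7]=[C:8](CF)[O:4]1`

`CC[N+:2](=[CH2:5])[O-:4].COCC[C:8]#[CH:7]>>CC[N:2]1[CH2:5][CH:7]=[C:8](CCOC)[O:4]1`

As drawn, from left to right, either reaction is a 1,3-dipolar cycloaddition of a nitrone to an alkyne.

The single change between the two structures sits on the alkyne, on the methylene attached to C8. In the fluoro member that methylene carries a fluorine atom; in the methoxymethyl member it carries a methoxymethyl group. The changed group therefore stands one carbon away from C8, an atom that gains a bond, and it is attached to none of the reacting atoms itself.

The nitrone is the same molecule in both reactions: N2 bears an ethyl group, is double-bonded to the methylene carbon C5 and single-bonded to O4, with a formal plus charge on N2 and a formal minus charge on O4. The alkyne is terminal in both, with the hydrogen on C7 and the side chain on C8.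

Two bonds form in each reaction, C5-C7 and O4-C8. C5-N2 drops to a single bond, and the C7-C8 triple bond drops to a double bond. Each product is a neutral five-membered ring of N2, C5, C7, C8 and O4, with the ethyl group on N2 and the side chain on C8.

Which barrier is the lower is said only for gaps over 1.0 kcal/mol; one set of geometries, from the gas phase, serves both media; electronic energy and the level B3LYP-D3(BJ)/def2-SVP apply to every barrier here; the two barriers have the same kind of zero: the separated molecules.

The fluoro member comes to a barrier of 5.3 kcal/mol in the gas phase, the methoxymethyl member to one of 8.9 kcal/mol: the two lie 3.6 kcal/mol apart, and the fluoro member has the lower barrier.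

The barriers in a conductor-like polarizable continuum model of toluene are 7.1 kcal/mol for the fluoro member and 10.8 kcal/mol for the methoxymethyl member: the two lie 3.7 kcal/mol apart, and the fluoro member has the lower barrier.

The barriers move by +1.8 kcal/mol for the fluoro member and by +1.9 kcal/mol for the methoxymethyl member between the gas phase and the conductor-like model of toluene; the gap, the methoxymethyl member's barrier less the fluoro member's, goes from +3.6 kcal/mol to +3.7 kcal/mol: a move of 0.1 kcal/mol.

Taking the counted pairs of the class together, 266 pairs of 274 reactions, a gap moves by 0.2 kcal/mol in the median where a barrier moves by 2.2 kcal/mol (sizes alone), and by 0.4 kcal/mol or less in eight pairs of ten; the order that is called in the gas phase, in 183 pairs, stands in the conductor-like model of toluene in 173, is turned round in none and is too close to call in 10; this pair is among those counted.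

Where a further pair of the class comes in, the gap in the conductor-like model of toluene is estimated as the gap in the gas phase, plus or minus 0.4 kcal/mol in eight cases of ten; a single barrier is another matter: its median move, 2.2 kcal/mol, is at least twice the gap's, 0.2 kcal/mol; what is counted is what the change of medium does to a pair's gap, not the error of the continuum model.

With 0.1 kcal/mol, the move of this pair's gap lies within the allowance of 0.4 kcal/mol; the order of the two holds, with the fluoro member the lower in the gas phase as in the conductor-like model of toluene.

How often such an estimate holds was counted on some computed cases of the class; for further cases it may hold less often.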